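Let us begin with the ring of atoms in which the bonds change, and to see it we write the reaction on the board: `C1CC1[N+:1](=[CH2:4])[O-:8].C1C[CH:2]=[CH:9]O1>>C1C[C@@H:2]2[CH2:4][N:1](C3CC3)[O:8][C@@H:9]2O1`. As drawn, from left to right, this step is a 1,3-dipolar cycloaddition of a nitrone to an alkene. On the left, N1 carries the positive charge and the cyclopropyl ring, O8 carries the negative charge, and C4 is a methylene end joined to N1 by a double bond. The partner is a five-membered ring with one oxygen; its double bond runs between C2 and C9, and C9 is joined to the ring oxygen. Two bonds form: C4-C2 and O8-C9. C4-N1 drops to a single bond, and C2-C9 drops to a single bond. We walk round the atoms: N1, C4, C2, C9, O8 and back to N1. At the saddle point these reacting atoms form a ring of five atoms. Its shape is endo: the rest of the alkene's ring, the ring that holds C2 and C9, points to the side of the dipole's middle atom, N1.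

We optimise that saddle point and the minima on both sides at B3LYP-D3(BJ)/def2-SVP, and every other level is a single point on these structures. How high is the barrier? What does each change of level do to that number? And what becomes of the reaction energy? To keep our bookkeeping plain, energies are given in electronic energy at B3LYP-D3(BJ)/def2-SVP in the gas phase and a barrier is counted from the separated molecules, unless something else is named.

We take the shifts before the barriers themselves. Our opening move keeps the functional name and the basis set, with the dispersion term taken away. Going from B3LYP-D3(BJ)/def2-SVP to B3LYP/def2-SVP//B3LYP-D3(BJ)/def2-SVP, in electronic energy in the gas phase, raises the barrier, counted from the separated molecules, by 8.2 kcal/mol. Now we change the functional name and keep the basis set. Going from B3LYP-D3(BJ)/def2-SVP to PBE0-D3(BJ)/def2-SVP//B3LYP-D3(BJ)/def2-SVP, in electronic energy in the gas phase, moves the barrier, counted from the separated molecules, by 0.9 kcal/mol: the two values count as about the same. Then the functional name stays and the basis set changes. Going from B3LYP-D3(BJ)/def2-SVP to PBE0-D3(BJ)/def2-TZVP//B3LYP-D3(BJ)/def2-SVP, in electronic energy in the gas phase, raises the barrier, counted from the separated molecules, by 4.0 kcal/mol. Our final move is to a third functional name on that second basis set. Going from B3LYP-D3(BJ)/def2-SVP to ωB97X-D/def2-TZVP//B3LYP-D3(BJ)/def2-SVP, in electronic energy in the gas phase, raises the barrier, counted from the separated molecules, by 7.6 kcal/mol.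

Now the barriers themselves, in the same order. As our reference we write down a barrier of 7.3 kcal/mol at B3LYP-D3(BJ)/def2-SVP in the gas phase, in electronic energy, above the separated molecules. The list goes on with a barrier of 15.5 kcal/mol at B3LYP/def2-SVP//B3LYP-D3(BJ)/def2-SVP in the gas phase, in electronic energy, above the separated molecules. Next on the board stands a barrier of 6.4 kcal/mol at PBE0-D3(BJ)/def2-SVP//B3LYP-D3(BJ)/def2-SVP in the gas phase, in electronic energy, above the separated molecules. Then we add a barrier of 11.3 kcal/mol at PBE0-D3(BJ)/def2-TZVP//B3LYP-D3(BJ)/def2-SVP in the gas phase, in electronic energy, above the separated molecules. The list ends with a barrier of 14.9 kcal/mol at ωB97X-D/def2-TZVP//B3LYP-D3(BJ)/def2-SVP in the gas phase, in electronic energy, above the separated molecules.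

Now the reaction energies, again in that order. We begin with what the calculation gives as the reference, a -36.2 kcal/mol reaction energy at B3LYP-D3(BJ)/def2-SVP in the gas phase, in electronic energy, between the separate, relaxed molecules of the two sides. Beside it we note a -29.9 kcal/mol reaction energy at B3LYP/def2-SVP//B3LYP-D3(BJ)/def2-SVP in the gas phase, in electronic energy, between the separate, relaxed molecules of the two sides. Then comes a -43.5 kcal/mol reaction energy at PBE0-D3(BJ)/def2-SVP//B3LYP-D3(BJ)/def2-SVP in the gas phase, in electronic energy, between the separate, relaxed molecules of the two sides. Under that we write a -38.9 kcal/mol reaction energy at PBE0-D3(BJ)/def2-TZVP//B3LYP-D3(BJ)/def2-SVP in the gas phase, in electronic energy, between the separate, relaxed molecules of the two sides. The board closes with a -37.6 kcal/mol reaction energy at ωB97X-D/def2-TZVP//B3LYP-D3(BJ)/def2-SVP in the gas phase, in electronic energy, between the separate, relaxed molecules of the two sides.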